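`C[C:5](=[CH2:2])[N-:7][N+:3]#[C:4]c1ccccc1F`

In the left-hand structure, C4 carries a fluorophenyl ring with the fluorine on the ring position next to the point of attachment, and C2 is the methylene end of a carbon-carbon double bond whose inner carbon, C5, carries a methyl group. Neither nitrogen, N7 or N3, carries a hydrogen or a substituent. The step as drawn is `C[C:5](=[CH2:2])[N-:7][N+:3]#[C:4]c1ccccc1F>>C[C:5]1=[N:7][N:3]=[C:4](c2ccccc2F)[CH2:2]1`.

The step drawn here, read from left to right, is a 1,5-electrocyclisation of an N-vinyl nitrile imine.

The reactant, `[CH2:2]=[C:5](C)[N-:7][N+:3]#[C:4]c1ccccc1F`, is an open chain that runs C2, C5, N7, N3, C4, with a negative charge drawn on N7 and a positive charge drawn on N3. The product, `C[C:5]1=[N:7][N:3]=[C:4](c2ccccc2F)[CH2:2]1`, is a neutral five-membered ring of three carbons and two nitrogens. The new bond is C4-C2, which joins the two ends of the chain and closes the ring. No link between two atoms is lost as drawn. The other drawn changes are in bond type: C5-C2 drops to a single bond, N7-C5 rises to a double bond, and C4-N3, a triple bond on the left, is a double bond on the right. The formal charges on N7 and N3 are gone on the right.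

Everything here is at B3LYP-D3(BJ)/def2-SVP in the gas phase, the geometries and harmonic frequencies too; the class is one in which one molecule becomes another; the two reaction energies told here are taken between the reactant and the product, each at its lowest located minimum, as the product side's energy less the reactant side's; each species counts as an ideal gas at 1 atm, 298.15 K. This step has an electronic reaction energy of -41.3 kcal/mol; in free energy it stands at -38.0 kcal/mol: a correction of +3.3 kcal/mol. The correction splits into +0.6 kcal/mol from zero-point energy and thermal enthalpy and +2.7 kcal/mol from the entropy term. For the 14,077 computed steps of whatever class in which one molecule becomes another, the largest with 26 non-hydrogen atoms, 0.0 kcal/mol is the median correction, and from -1.7 kcal/mol to +2.8 kcal/mol lie four in five; without a class to go by, the estimate is the electronic reaction energy itself, give or take 2.8 kcal/mol. For the 133 steps counted in this class alone the correction has a median of +3.5 kcal/mol and spans +2.4 kcal/mol to +4.0 kcal/mol in four cases of five; this step lies inside that range. On a further step of the class the estimate of the reaction energy in free energy is its electronic reaction energy plus 3.5 kcal/mol, give or take 1.1 kcal/mol, that range's farthest reach from its median; neither margin says how accurate a reaction energy is at this level: each measures the spread of the correction. On this step the coarser rule adds nothing: -41.3 kcal/mol against -38.0 kcal/mol computed, 3.3 kcal/mol apart, outside the coarser rule's margin of 2.8 kcal/mol. The class's rule, worked likewise: -41.3 kcal/mol plus 3.5 kcal/mol gives -37.8 kcal/mol, 0.2 kcal/mol from the computed -38.0 kcal/mol, inside the class's margin of 1.1 kcal/mol; here the class's rule comes nearer. B3LYP-D3(BJ)/def2-SVP puts this step's electronic reaction energy too high: on the same geometries ωB97M-V/def2-TZVP gives -52.7 kcal/mol.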